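`CC(O)(O)/[N:3]=[NH+:2]/[CH-:9]C.[H][H]`

Let us draw the ring in which the bonds change: at the saddle point the reacting atoms form a ring of five, namely C9, N2, N3, Ha and Hb. Here is the whole step, `CC(O)(O)/[N:3]=[NH+:2]/[CH-:9]C.[H][H]>>CC(O)(O)[NH:3][NH:2][CH2:9]C`. One partner is `C[CH-:9]/[NH+:2]=[N:3]/C(C)(O)O`, where C9 carries the formal negative charge, N2 the formal positive charge, and N3 is drawn with a double bond to N2. The other partner is simply `[H][H]`. We read the changes off the drawing. The bond Ha-Hb breaks. The bond C9-Hb forms at the carbon end, and N3-Ha forms at the nitrogen end. What comes out is `CCNNC(C)(O)O`, a single molecule with no formal charges left.

Now we need an energy, and with it a convention: the level is B3LYP-D3(BJ)/def2-SVP in the gas phase and the energies are given in electronic energy, unless something else is named; a barrier is counted from the separated molecules. All structures along this step were optimised at that level, and every other level is a single point on them. What do we want to know? How high is the climb at the level of the geometries themselves? What does the same functional give once its dispersion term is left out? And what does the other functional, with its own basis set, make of the same structures?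

For the level of the geometries, the calculation gives a barrier of 17.6 kcal/mol in electronic energy above the separated molecules at B3LYP-D3(BJ)/def2-SVP in the gas phase. Taking the dispersion term away, we find a barrier of 21.1 kcal/mol in electronic energy above the separated molecules at B3LYP/def2-SVP//B3LYP-D3(BJ)/def2-SVP in the gas phase. Turning to the other functional, the calculation gives a barrier of 20.7 kcal/mol in electronic energy above the separated molecules at ωB97M-V/def2-TZVP//B3LYP-D3(BJ)/def2-SVP in the gas phase.

Then the differences against the level of the geometries, in the same order. For the dispersion term the calculation says that at B3LYP-D3(BJ)/def2-SVP, in electronic energy, the D3(BJ) dispersion term lowers the barrier, counted from the separated molecules, by 3.5 kcal/mol. As for the change of functional and basis set, going from B3LYP-D3(BJ)/def2-SVP to ωB97M-V/def2-TZVP//B3LYP-D3(BJ)/def2-SVP, in electronic energy in the gas phase, raises the barrier, counted from the separated molecules, by 3.1 kcal/mol.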